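`C[C:6](C)=[S+:5][O-:4].CC(=O)N(C)C[C:9]#[CH:2]>>CC(=O)N(C)C[C:9]1=[CH:2][O:4][S:5][C:6]1(C)C`

`C[C:6](C)=[S+:5][O-:4].CC(C)(C)C[C:9]#[CH:2]>>CC(C)(C)C[C:9]1=[CH:2][O:4][S:5][C:6]1(C)C`

The pair shown is made of two reactions of a single class: from left to right as drawn, a 1,3-dipolar cycloaddition of a sulfine (a thiocarbonyl oxide) to an alkyne each time.

In both reactions the left-hand side starts from the same sulfine: C6 carries two methyl groups and a double bond to S5, and S5 carries O4, with a formal positive charge on S5 and a formal negative charge on O4. Its partner is a terminal alkyne, with the triple bond C9-C2, a hydrogen on C2 and a methylene carbon on C9. The right-hand side is one neutral molecule with a five-membered ring, made up of C9, C2, O4, S5 and C6. Two new bonds close that ring: C6-C9 forms and O4-C2 forms. C6-S5 drops to a single bond, C9-C2 is a double bond on the right-hand side, and the two formal charges are gone. One group is changed between the members. In the acetyl(methyl)amino member it is the acetyl(methyl)amino group, attached through its nitrogen; in the tert-butyl member it is the tert-butyl group, attached through its quaternary carbon. That group hangs on the methylene carbon on both sides of each reaction. The methylene carbon separates it from C9, an atom whose bonds change.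

Only the medium changes; the reaction energies stay electronic and at B3LYP-D3(BJ)/def2-SVP; the four numbers rest on the structures optimised in the gas phase; either member's reaction energy is a difference between the separate, relaxed molecules of the two sides: right-hand side less left-hand side; two reaction energies within 1.0 kcal/mol of each other are too close to call; otherwise the more negative one is named as the lower. The acetyl(methyl)amino member's reaction energy in the gas phase amounts to -62.7 kcal/mol, the tert-butyl member's to -54.7 kcal/mol; the two differ by 8.0 kcal/mol, with the acetyl(methyl)amino member the lower. For the reaction energy in a conductor-like polarizable continuum model of acetonitrile the calculation returns -57.1 kcal/mol for the acetyl(methyl)amino member and -49.7 kcal/mol for the tert-butyl member; the acetyl(methyl)amino member's reaction energy is the lower of the two, by 7.4 kcal/mol. The difference, the tert-butyl member's reaction energy less the acetyl(methyl)amino member's, is itself a reaction energy: that of a formal exchange, the tert-butyl member's reaction run forwards and the acetyl(methyl)amino member's run backwards. The step from the gas phase to the conductor-like model of acetonitrile changes the reaction energy of the acetyl(methyl)amino member by +5.6 kcal/mol and that of the tert-butyl member by +5.0 kcal/mol; that takes the difference from +8.0 kcal/mol to +7.4 kcal/mol: a change of 0.6 kcal/mol. In this class, where 566 pairs of 461 reactions are counted, a pair's difference changes by a median of 0.5 kcal/mol, against 4.7 kcal/mol for a reaction energy alone, both as sizes; in eight pairs out of ten the change is 1.0 kcal/mol or less; 435 pairs can be ranked in the gas phase, and in the conductor-like model of acetonitrile the ranking is unchanged in 411, reversed in 1 and lost, as too close, in 23; that count includes this pair. Looking ahead to the next pair of this class, the difference in the gas phase is kept as the estimate in the conductor-like model of acetonitrile, with 1.0 kcal/mol either way covering eight cases out of ten; of the 435 ranked pairs the ranking survives in 411; one reaction energy alone shifts by 4.7 kcal/mol in the median, at least double the 0.5 kcal/mol of a difference; agreement between the two settings is counted; the accuracy of the continuum model is a separate matter. This pair: a change of 0.6 kcal/mol in the difference, within the 1.0 kcal/mol that covers eight pairs in ten; in the gas phase as in the conductor-like model of acetonitrile, the lower reaction energy belongs to the acetyl(methyl)amino member.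

How often such an estimate holds was counted on some computed cases of the class; for further cases it may hold less often.

A basis as small as def2-SVP describes oxidised sulfur poorly. B3LYP-D3(BJ)/def2-SVP puts the gas-phase reaction energies too low: on the same geometries ωB97M-V/def2-TZVP gives -50.5 kcal/mol for the acetyl(methyl)amino member and -43.4 kcal/mol for the tert-butyl member.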